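Come and look at the board with me. Both paths we follow today start from one molecule, `CO[C:5]([O:8][CH2:9][C:7](Oc1ccccc1)=[CH2:2])=[CH2:6]`, and end at one product, `CO[C:5](=[O:8])[CH2:6][CH2:2][C:7](Oc1ccccc1)=[CH2:9]`. Written as a reaction with its labels, that is `CO[C:5]([O:8][CH2:9][C:7](Oc1ccccc1)=[CH2:2])=[CH2:6]>>CO[C:5](=[O:8])[CH2:6][CH2:2][C:7](Oc1ccccc1)=[CH2:9]`.

What do the two paths share? All of their bond changes. Walk along the labels with me. C6 is doubly bonded to C5. C5 carries the methoxy group and O8. O8 is bonded to C9, C9 is bonded to C7, and C7 carries the phenoxy group and a double bond to C2. That gives you a chain of six atoms, with C6 at one end and C2 at the other.

Now read the product. C6-C2 forms, joining the two ends of the chain. O8-C9 breaks, cutting the chain in the middle. C5-O8 rises to a double bond, and C9-C7 rises to a double bond. C6-C5 drops to a single bond, and C7-C2 drops to a single bond. C5 now belongs to an ester group, and C7 keeps its phenoxy group.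

So where is the fork, if the bonds are shared? It lies in the shape of the ring that the reacting atoms form at the transition state, a ring of six atoms. On one path these atoms lie roughly as in the boat form of cyclohexane, and on the other roughly as in the chair form. You will hear them called the boat path and the chair path.

One convention for what comes next: bond orders are Wiberg bond orders in the IAO basis and charges are IAO charges, at B3LYP-D3(BJ)/def2-SVP. Now you have three open questions. How far have the two bonds come at each saddle point? How high is each barrier, and does the calculation separate them? Where do the two transition states differ?

Begin with the boat path. Its optimised saddle point has 2.54 Å for C6-C2 and 1.91 Å for O8-C9 at the boat transition state. Turn to the chair path, and the structure has 2.52 Å for C6-C2 and 1.86 Å for O8-C9 at the chair transition state.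

How high does each path go? Unless something else is named, barriers are counted from the reactant at its lowest located minimum and given in electronic energy, in the gas phase, at ωB97M-V/def2-TZVP//B3LYP-D3(BJ)/def2-SVP. The calculation finds that the barrier in electronic energy above the reactant at its lowest located minimum at ωB97M-V/def2-TZVP//B3LYP-D3(BJ)/def2-SVP in the gas phase on the chair path, 28.2 kcal/mol, and that on the boat path, 29.0 kcal/mol, are about the same. Written as a gap, the barrier in electronic energy above the reactant at its lowest located minimum at ωB97M-V/def2-TZVP//B3LYP-D3(BJ)/def2-SVP in the gas phase of the boat path and that of the chair path lie 0.8 kcal/mol apart, which counts as about the same. For the verdict on the two paths, the chair path and the boat path lie too close to name a winner. And the whole step, from reactant to product? The reaction energy in electronic energy between the reactant and the product, each at its lowest located minimum at ωB97M-V/def2-TZVP//B3LYP-D3(BJ)/def2-SVP in the gas phase on the chair path, -39.2 kcal/mol, and that on the boat path, -38.7 kcal/mol, are about the same.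

Now set the two transition states side by side, and begin with what they share. The two paths are about the same in the C6-C2 distance, the charge on C6, the charge on O8 and the charge on C9, all at the transition state.

What differs, then? Take the bond that breaks: O8-C9 at the chair transition state, 1.86 Å, is shorter than that bond at the boat transition state, 1.91 Å. Next take C2, the methylene end bonded to C7: the charge on C2 at the chair transition state, -0.26 e, is more positive than that at the boat transition state, -0.29 e.

Which of the two bonds has come further at each saddle point? At the boat transition state, C6-C2 is less advanced than O8-C9. On the other path, O8-C9 is further along than C6-C2 at the chair transition state. And where do these saddle points stand along the way from reactant to product? The transition state is early in both paths.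

Finally, you can set the barriers from before beside this pair: the barrier in electronic energy above the reactant at its lowest located minimum at B3LYP-D3(BJ)/def2-SVP in the gas phase on the chair path, 22.6 kcal/mol, and that on the boat path, 22.1 kcal/mol, are about the same.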